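`Clc1cccc(/[C:4]([CH:2]=[CH2:6])=[CH:1]/[CH:3]=[CH:10]\[CH3:9])c1>>Clc1cccc([C:4](=[CH:2]/[CH3:6])/[CH:1]=[CH:3]\[CH:10]=[CH2:9])c1`

`CCOC(=O)/[C:4]([CH:2]=[CH2:6])=[CH:1]/[CH:3]=[CH:10]\[CH3:9]>>CCOC(=O)[C:4](=[CH:2]/[CH3:6])/[CH:1]=[CH:3]\[CH:10]=[CH2:9]`

The two reactions shown share their class: either one, taken from left to right as drawn, is a [1,7]-sigmatropic hydrogen shift.

Same in both reactions: the seven-carbon chain C6, C2, C4, C1, C3, C10, C9, and the changes of bonding along it. On the left-hand side of each reaction, C6 is a methylene end, double-bonded to C2; C4 is double-bonded to C1, and C3 to C10; C9 is a methyl end carrying H9. On the right-hand side, C6 is the methyl end carrying the former H9, and C9 is the methylene end, double-bonded to C10. New on the right, for both members: H9-C6 forms, and C9-C10, C3-C1 and C4-C2 each rise to a double bond. Gone from the left: H9-C9 breaks, and C10-C3, C1-C4 and C2-C6 each drop to a single bond. The one change between the reactions is the group on C4: the 3-chlorophenyl member carries a 3-chlorophenyl group there, the ethoxycarbonyl member an ethoxycarbonyl group. On each side that group sits directly on C4, an atom whose bonds change: it holds C1-C4 and C4-C2. C4 stands two bonds from C6 and four bonds from C9.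

Neither the kind of energy nor the medium changes: each number is an electronic reaction energy in the gas phase; lower means further towards the negative; at 1.0 kcal/mol or less apart, two reaction energies are too close to call; both reaction energies are defined alike: the difference between the reactant and the product, each at its lowest located minimum, with the left-hand side subtracted; at neither level is a structure relaxed again: reactants and products stand as optimised at B3LYP-D3(BJ)/def2-SVP.

The 3-chlorophenyl member's reaction energy at B3LYP/def2-SVP amounts to 2.7 kcal/mol, the ethoxycarbonyl member's to 1.6 kcal/mol: the ethoxycarbonyl member is lower in reaction energy by 1.1 kcal/mol.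

At B3LYP-D3(BJ)/def2-SVP the reaction energy of the 3-chlorophenyl member is 1.5 kcal/mol and that of the ethoxycarbonyl member 0.6 kcal/mol: a difference of 0.9 kcal/mol, too close to call.

The ethoxycarbonyl member's reaction energy less the 3-chlorophenyl member's equals the energy of an exchange on paper, in which the ethoxycarbonyl member's reaction runs forwards and the 3-chlorophenyl member's backwards.

Between B3LYP/def2-SVP and B3LYP-D3(BJ)/def2-SVP the shifts in reaction energy are -1.2 kcal/mol for the 3-chlorophenyl member, -1.0 kcal/mol for the ethoxycarbonyl member; the difference was -1.1 kcal/mol and becomes -0.9 kcal/mol: a change of 0.2 kcal/mol.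

In this class, where 164 pairs of 66 reactions are counted, a reaction energy shifts by 1.1 kcal/mol in the median, a difference by 0.3 kcal/mol (sizes only); eight in ten differences change by 0.7 kcal/mol at most; a lower member can be named at B3LYP/def2-SVP in 92 pairs: at B3LYP-D3(BJ)/def2-SVP the same member is lower in 82, the other in none, and the call is too close in 10; that count includes this pair.

In the case of one more pair from this class, take the difference as it stands at B3LYP/def2-SVP and use that value at B3LYP-D3(BJ)/def2-SVP: eight pairs out of ten stay within 0.7 kcal/mol; of the 92 ranked pairs the ranking survives in 82; single reaction energies are shifted at least twice as much, 1.1 kcal/mol against 0.3 kcal/mol in the median; the 0.7 kcal/mol reflects how the differences scatter, not how accurate either level is.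

Carried over unchanged, this pair's difference would be off by 0.2 kcal/mol, within the 0.7 kcal/mol allowed; and a ranking is possible at B3LYP/def2-SVP (the ethoxycarbonyl member lower) but not at B3LYP-D3(BJ)/def2-SVP.

How often such an estimate holds was counted on some computed cases of the class; for further cases it may hold less often.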